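The groups on and next to the reacting atoms can be read straight off the drawing of the step: `C[C@@]1(Cl)C[C@H:1]2[CH:4]=[CH:3][C@@H:2]1[C:9](=O)[O:8]2>>O=[C:9]=[O:8].C[C@@]1(Cl)C[CH:1]=[CH:4][CH:3]=[CH:2]1`. The step drawn here, read from left to right, is a retro-Diels-Alder loss of carbon dioxide from the bicyclic adduct of a 2-pyrone and an alkene. The reactant is a bicyclic cyclic ester in which three two-atom bridges link C1 and C2. One bridge is the alkene unit of C4 and C3, and a second is the ester unit of O8 and C9. The third is a methylene bonded to C1, joined to a carbon that bears a chlorine and a methyl group and is bonded to C2. C1 carries one hydrogen and the ester oxygen O8, while C2 carries one hydrogen and the carbonyl carbon C9. Two bonds break, C2-C9 and C1-O8, and the ester bridge leaves as carbon dioxide, `O=[C:9]=[O:8]`, where O8-C9 rises to a double bond. In the ring, C2-C3 rises to a double bond, C4-C1 rises to a double bond, and C3-C4 drops to a single bond. The second product is the cyclohexadiene `C[C@]1(Cl)C=CC=CC1`. Every barrier here is an electronic energy at B3LYP-D3(BJ)/def2-SVP; a barrier is counted from the reactant at its lowest located minimum; the geometries are those optimised in the gas phase, and a solvent model enters by single-point energies on them. The barrier of this step is 32.0 kcal/mol in the gas phase, 30.9 kcal/mol in a conductor-like polarizable continuum model of toluene, a shift of -1.1 kcal/mol with the change of medium. Looking at all 400 counted steps of this class, the median shift of the barrier is -0.9 kcal/mol; eight of ten lie between -1.2 kcal/mol and -0.3 kcal/mol; this step, itself counted, lies within that span. For a further step that belongs to this class, the barrier in the conductor-like model of toluene is estimated as the one in the gas phase less 0.9 kcal/mol; the margin on that is 0.6 kcal/mol, the span's greatest distance from the median; no error of a continuum model is in that margin, only the spread of the shift; the margin of this class is larger than half of its median shift (0.6 kcal/mol against 0.9 kcal/mol): in eight of ten counted steps the barrier shifts the same way, by -1.2 kcal/mol at one end and -0.3 kcal/mol at the other. For the step at hand, 32.0 kcal/mol less 0.9 kcal/mol gives 31.1 kcal/mol, beside 30.9 kcal/mol computed in the conductor-like model of toluene, and that leaves 0.2 kcal/mol, inside the margin; had nothing been taken off, 1.1 kcal/mol would lie between the two.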